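Which groups sit on the reacting atoms of `c1cc([C:1]#[C:7][CH2:5][O:9][CH:2]=[CH2:6])co1>>c1cc([C:1]([CH2:6][CH:2]=[O:9])=[C:7]=[CH2:5])co1`? C1 carries a furan ring, joined through a ring carbon that has no bond to the ring oxygen, and C1 bears no hydrogen. Its neighbour C7 bears no hydrogen either and is joined by a single bond to C5, a methylene carbon. C5 is bonded to the oxygen O9, and O9 is bonded to C2, a carbon with one hydrogen. C2 is doubly bonded to C6, a methylene end.

What are the two molecules? The reactant `[CH2:6]=[CH:2][O:9][CH2:5][C:7]#[C:1]c1ccoc1` is an ether. On one side of O9 stands a vinyl group, made of C2 and C6; on the other stands a propargyl chain, made of C5, C7 and C1, with the furan ring at its alkyne end. The product `[CH2:5]=[C:7]=[C:1]([CH2:6][CH:2]=[O:9])c1ccoc1` has the same atoms in a new order. C1 carries the furan ring and the methylene carbon C6, and it is doubly bonded to C7, which is doubly bonded to C5. C6 is bonded to C2, and C2 and O9 make up an aldehyde group.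

What kind of step is this? As drawn, from left to right, this step is a propargyl Claisen-type [3,3]-sigmatropic rearrangement to an allene.

Which bonds form and which break? One bond forms and one breaks. The new bond C6-C1 joins the methylene end of the vinyl group to the alkyne carbon that carries the furan ring. The bond O9-C5 breaks, and this parts the propargyl chain from the oxygen.

What becomes of the bonds between them? C2-O9 rises to a double bond, and C6-C2 drops to a single bond. C5-C7 rises to a double bond, and C7-C1, a triple bond in the reactant, is a double bond in the product.

Which atoms take part, and what stays as it is? The reacting atoms are C1, C7, C5, O9, C2 and C6, and at the saddle point they form a ring of six atoms. The furan ring is drawn alike on both sides, attached to C1. C5 and C6 each have two hydrogens in both structures, and C2 has one.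

At B3LYP-D3(BJ)/def2-SVP in the gas phase: electronic energies, counted from the minimum at the reactant end of the path; a bond's progress is the share made of its change in Wiberg bond order between the path's two ends. The step has a barrier of 28.0 kcal/mol and a reaction energy of -21.4 kcal/mol. The saddle point in numbers: C6-C1 2.21 Å (bond order 0.33) and O9-C5 1.81 Å (bond order 0.51).

At the saddle point the two forming and breaking bonds have come 40% of their way on the mean; its class, 120 steps computed alike, has a median of 38%, with eight of ten from 32% to 41%: this step lies at the upper edge of that span, within a point of its end. These steps split at their median reaction energy, -24.9 kcal/mol: the more downhill half has its saddle points at a median of 37%, the other half at 40%: in this class the bonds have come less far at the saddle points of the more downhill steps; this step is of the less downhill half. Over 87 classes computed alike the classes' saddle points lie at a median of 27% in the most downhill third of the classes, by their median reaction energies (-107.9 kcal/mol to -31.5 kcal/mol), of 39% in the middle third and of 51% in the third at the uphill end (-9.5 kcal/mol to +39.7 kcal/mol); this step's class, at -24.9 kcal/mol, stands in the middle third; for related steps textbooks know this direction, the more downhill the earlier the saddle point, as the Hammond postulate. Eight of ten or more of the steps of this step's class keep within 6 points of its median; allow for as much on a next step of the class; less far the more downhill that next step is.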